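`CCc1cc[c:4]([O:9]/[C:5](C(F)(F)F)=[N:3]/C)cc1`

Before any number, what does the drawing itself show? C4 is a ring carbon of a benzene ring, and an ethyl group stands para to it. O9 links C4 to C5. C5 carries a trifluoromethyl group and a double bond to N3, and N3 carries a methyl group. Written out with labels, the step is `CCc1cc[c:4]([O:9]/[C:5](C(F)(F)F)=[N:3]/C)cc1>>CCc1cc[c:4]([N:3](C)[C:5](C(F)(F)F)=[O:9])cc1`.

As drawn, from left to right, this step is a Chapman rearrangement.

Which bonds have to change? C4-N3 forms and C4-O9 breaks. O9-C5 rises to a double bond, and C5-N3 drops to a single bond. So the ring carbon C4 trades its oxygen for a nitrogen, while the trifluoromethyl group stays on C5 and the methyl group stays on N3.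

Three things remain open. How high is the saddle point between these two structures? Does that height depend on the level of theory used? And how do the two ends of the path compare?

A barrier needs its terms stated before it can be quoted. Energies are given in electronic energy at ωB97M-V/def2-TZVP//B3LYP-D3(BJ)/def2-SVP in the gas phase, unless something else is named, and a barrier is counted from the reactant at its lowest located minimum. On those terms the calculation finds a barrier in electronic energy above the reactant at its lowest located minimum at ωB97M-V/def2-TZVP//B3LYP-D3(BJ)/def2-SVP in the gas phase that comes to 44.3 kcal/mol.

A careful reader asks next whether one level alone stands behind that figure. Keeping the structures and changing only the method of the energy tests this. On the geometries optimised at B3LYP-D3(BJ)/def2-SVP, the saddle point's and those of the minima on both sides, the barrier in electronic energy above the reactant at its lowest located minimum in the gas phase comes to 44.2 kcal/mol at B3LYP-D3(BJ)/def2-SVP, 44.1 kcal/mol at B3LYP/6-31G(d), 43.5 kcal/mol at B3LYP-D3(BJ)/6-31G(d), 44.4 kcal/mol at PBE0-D3(BJ)/def2-SVP and 44.3 kcal/mol at ωB97M-V/def2-TZVP.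

How large is each shift against the level of the geometries themselves? The first comparison changes the basis set and removes the dispersion correction. In electronic energy in the gas phase, the change from B3LYP-D3(BJ)/def2-SVP to B3LYP/6-31G(d)//B3LYP-D3(BJ)/def2-SVP moves the barrier, counted from the reactant at its lowest located minimum, by 0.1 kcal/mol, which counts as about the same. The second changes the basis set alone. In electronic energy in the gas phase, the change from B3LYP-D3(BJ)/def2-SVP to B3LYP-D3(BJ)/6-31G(d)//B3LYP-D3(BJ)/def2-SVP moves the barrier, counted from the reactant at its lowest located minimum, by 0.7 kcal/mol, which counts as about the same. The third keeps the basis set and changes the functional. In electronic energy in the gas phase, the change from B3LYP-D3(BJ)/def2-SVP to PBE0-D3(BJ)/def2-SVP//B3LYP-D3(BJ)/def2-SVP moves the barrier, counted from the reactant at its lowest located minimum, by 0.2 kcal/mol, which counts as about the same.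

That leaves the last question, the one about the end of the path at `CCc1ccc(N(C)C(=O)C(F)(F)F)cc1`.

The step shows a reaction energy in electronic energy between the minima at the two ends of the path at B3LYP-D3(BJ)/def2-SVP in the gas phase that comes to -19.9 kcal/mol.

The calculation gives a reaction energy in electronic energy between the minima at the two ends of the path at ωB97M-V/def2-TZVP//B3LYP-D3(BJ)/def2-SVP in the gas phase that comes to -18.5 kcal/mol.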